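`CC(=O)[CH:1]=[N+:9]=[N-:3].c1coc([C:2]#[CH:4])n1>>CC(=O)[C@H:1]1[N:9]=[N:3][CH:4]=[C:2]1c1ncco1`

`CC(=O)[CH:1]=[N+:9]=[N-:3].FC(F)[C:2]#[CH:4]>>CC(=O)[C@@H:1]1[N:9]=[N:3][CH:4]=[C:2]1C(F)F`

Read from left to right, both reactions drawn here are of one class: each is a 1,3-dipolar cycloaddition of a diazo compound to an alkyne.

Same in both: the diazo partner `CC(=O)[CH:1]=[N+:9]=[N-:3]`. Its C1 carries one hydrogen and an acetyl group, and the chain runs C1, N9, N3, with the formal plus charge on N9 and the formal minus charge on N3. Same too: the reacting part of the other partner, a terminal alkyne with its triple bond C2-C4 and the hydrogen on C4. Two bonds form in each reaction, C1-C2 and N3-C4, and none breaks as drawn. C1-N9 drops to a single bond, and the triple bond C2-C4 ends as a double bond. The one change is the group on C2, an atom that gains a bond. In the oxazol-2-yl member, `[CH:4]#[C:2]c1ncco1`, that group is an oxazole ring attached through its carbon between oxygen and nitrogen. In the difluoromethyl member, `[CH:4]#[C:2]C(F)F`, it is a carbon with two fluorines and one hydrogen. Products: `CC(=O)[C@H:1]1[N:9]=[N:3][CH:4]=[C:2]1c1ncco1` for the oxazol-2-yl member and `CC(=O)[C@@H:1]1[N:9]=[N:3][CH:4]=[C:2]1C(F)F` for the difluoromethyl member. Each has a five-membered ring of C1, N9, N3, C4 and C2, with a nitrogen-nitrogen double bond, the acetyl group on C1 and the changed group on C2.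

One set of geometries, from the gas phase, serves both media; which barrier is the lower is said only for gaps over 1.0 kcal/mol; both members' barriers are counted from the separated molecules; all barriers here are electronic energies from one level, B3LYP-D3(BJ)/def2-SVP.

The oxazol-2-yl member's barrier stands at 12.8 kcal/mol and the difluoromethyl member's at 11.3 kcal/mol in the gas phase, a gap of 1.5 kcal/mol with the difluoromethyl member as the lower.

In a conductor-like polarizable continuum model of toluene the barrier is 14.4 kcal/mol for the oxazol-2-yl member and 12.8 kcal/mol for the difluoromethyl member: the difluoromethyl member has the lower barrier, by 1.6 kcal/mol.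

With the change of medium the oxazol-2-yl member's barrier moves by +1.6 kcal/mol and the difluoromethyl member's by +1.5 kcal/mol: the gap (the difluoromethyl member's barrier less the oxazol-2-yl member's) goes from -1.5 kcal/mol to -1.6 kcal/mol and so moves by 0.1 kcal/mol.

Among 326 counted pairs that 312 reactions of the class form, a single barrier moves by a median of 0.9 kcal/mol, the gap of a pair by a median of 0.3 kcal/mol, signs left aside; eight of ten gaps stay within 0.7 kcal/mol; among the 225 pairs with a called gap in the gas phase the order is the same in the conductor-like model of toluene for 211, the other way round for none and too close to call for 14; this pair is among those counted.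

When a further pair of the class is taken up, what the gap is in the gas phase serves as the estimate in the conductor-like model of toluene, and eight of ten stay within 0.7 kcal/mol of that; the barriers themselves move at least twice as far: 0.9 kcal/mol in the median against 0.3 kcal/mol; these numbers leave aside how near the continuum model comes to the truth.

Here the gap moves by 0.1 kcal/mol, which is within the allowance of 0.7 kcal/mol; the difluoromethyl member has the lower barrier in the gas phase and in the conductor-like model of toluene alike: the order holds.

How often such an estimate holds was counted on some computed cases of the class; for further cases it may hold less often.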